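`CC(C)(C)O/[CH:4]=[CH:2]/[O:7][CH2:3][C:9]#[CH:5]`

What does it take to make C4-C5 and break O7-C3 in `CC(C)(C)O/[CH:4]=[CH:2]/[O:7][CH2:3][C:9]#[CH:5]>>CC(C)(C)O[C@H:4]([CH:5]=[C:9]=[CH2:3])[CH:2]=[O:7]`, and what barrier does that step carry? The step drawn here, read from left to right, is a propargyl Claisen-type [3,3]-sigmatropic rearrangement to an allene. The reactant is an open chain. C4 bears a hydrogen and the tert-butoxy group, C2 bears a hydrogen and O7, and a double bond joins C4 to C2. O7 links C2 to the methylene carbon C3. C3 is bonded to C9, and a triple bond joins C9 to the terminal carbon C5, which bears one hydrogen. The atoms C4, C2, O7, C3, C9 and C5 therefore make up an unbranched stretch of six atoms, with C4 and C5 at its two ends. C4-C5 forms between those two ends, and O7-C3 breaks in the middle of the stretch. The other four bonds of the stretch stay in place and change their order. C2-O7 rises to a double bond, and C4-C2 drops to a single bond. C3-C9 rises to a double bond, and C9-C5 drops from a triple to a double bond. At the saddle point the six reacting atoms form a ring. The tert-butoxy group stays on C4, and none of its bonds is among those that change. New in the product, again an open chain, are an aldehyde group at C2 and an allene unit ending in the methylene carbon C3. C4 now bears four different groups: a hydrogen, the tert-butoxy group, the aldehyde carbon C2 and the allene carbon C5. It is drawn as a stereocentre of one configuration. Geometries from B3LYP-D3(BJ)/def2-SVP; on them electronic energies in the gas phase, barriers from the reactant at its lowest located minimum. This step's barrier is 23.1 kcal/mol at B3LYP-D3(BJ)/def2-SVP and 21.6 kcal/mol at B3LYP-D3(BJ)/def2-TZVP: it moves by -1.5 kcal/mol. The class's own record, 177 steps computed alike: a median move of -1.1 kcal/mol, eight of ten from -1.8 kcal/mol to +0.1 kcal/mol: this step lies inside that span. In eight of ten or more of these steps the class's median, added to the barrier at B3LYP-D3(BJ)/def2-SVP, gave the barrier at B3LYP-D3(BJ)/def2-TZVP to within 1.2 kcal/mol: on a next step of the class computed alike allow for that much. For this step the sum is 22.0 kcal/mol and the barrier at B3LYP-D3(BJ)/def2-TZVP 21.6 kcal/mol: 0.4 kcal/mol apart, within the allowance; without the median added the miss is 1.5 kcal/mol; this step is one of the 177 steps counted.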